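The moving bond comes first. In `[CH2:4]1[N:6]([C:1]([c:5]2n(-c3cc(c(Cl)cc3)Cl)c3ncccc3n2)=[O:3])[CH2:2][C@@]2(CC1)OCC2`, compound P, I find it at C1-N6. Carbonyl carbon C1 holds O3 and also C5. Nitrogen N6 sits in a piperidine ring, with C2 and C4 as its two methylene neighbours. C2 is bonded to a spiro carbon, and that carbon also belongs to an oxetane ring. C4 has a plain methylene beside it. C5 lies in an imidazole ring fused to a pyridine ring, between two nitrogens, and one of those nitrogens carries a dichlorophenyl group.

Then I turn to `O(c1cc(OC)c[c:11]([C:10]([N:12]2[CH2:7][C@]3(C[CH2:8]2)CCCN(C3)Cc2cccc(C)c2)=[O:9])c1)C`, compound Q, and find C10-N12. Carbonyl carbon C10 holds O9 and also C11, a carbon of a benzene ring with two methoxy groups. Nitrogen N12 sits in a pyrrolidine ring, with C7 and C8 as its methylene neighbours. C7 is bonded to a spiro carbon shared with a piperidine ring, and the nitrogen of that ring carries a methylbenzyl group. C8 has a plain methylene beside it.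

Each shows a turn around the carbon-nitrogen bond in a tertiary amide. I see what is alike: a carbonyl carbon meets a ring nitrogen, and one methylene neighbour of that nitrogen leads to a spiro carbon. I see what differs: piperidine against pyrrolidine at the nitrogen, and an imidazole carbon against a benzene carbon at the carbonyl. OrbMol v2 (a neural network potential) produced both energies and geometries.

I take the piperidine amide first. In the starting form C2 of compound P stands on the side of O3, and in the final form C4 does. A turn about C1-C5 of compound P comes with the motion. C1-N6 of compound P reads 1.42 Å at the top of the barrier, against 1.35 Å in the starting form and 1.35 Å in the final form. Barriers count from the first minimum, in gas-phase electronic energy. I write down a barrier of 18.8 kcal/mol for compound P. Each barrier comes from one starting conformer only. The end minus the start of compound P is 0.5 kcal/mol, too little to call one the lower.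

I go on to the pyrrolidine amide. C7 and C8 of compound Q trade places: C7 is on the side of O9 in the starting form, C8 in the final form. C11-C10 of compound Q turns as well on the way. C10-N12 of compound Q goes from 1.36 Å in the starting form to 1.44 Å at the top of the barrier and to 1.35 Å in the final form. Here I note a 13.0 kcal/mol barrier for compound Q. End minus start of compound Q comes to 0.9 kcal/mol, and the two count as level. The potential imitates ωB97M-V in def2-TZVPD. I keep that in mind for both drawings. Each molecule has one computed saddle point here, and others may exist. Now I set the two drawings side by side. Compound P has the higher barrier, 5.8 kcal/mol above that of compound Q. I look back at the dichlorophenyl group, the oxetane and the methylbenzyl group. The molecules differ in more than the groups next to the axis.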